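`CC(=O)N(C)C[C@@:2]1([N:1](C)C)[N:3]=[N:8]1`

The two bonds that have to break are C2-N3 and C2-N8, in the reaction `CC(=O)N(C)C[C@@:2]1([N:1](C)C)[N:3]=[N:8]1>>CC(=O)N(C)C[C:2][N:1](C)C.[N:3]#[N:8]`. The step drawn here, read from left to right, is a loss of dinitrogen from a diazirine to a carbene. The left side is one molecule with a three-membered ring of one carbon atom and two nitrogen atoms; the right side is two separate molecules. In the ring, C2 is bonded to N3 and to N8, and N3-N8 is drawn as a double bond. N3 and N8 carry nothing beyond C2 and each other. Outside the ring, C2 bears a dimethylamino group through N1 and also a methylene group. That methylene group is attached to an amide nitrogen, which carries one methyl group and one acetyl group. On the right, C2-N3 and C2-N8 are gone. N3 and N8 now make up the separate molecule `[N:3]#[N:8]`, with N3-N8 drawn as a triple bond, and that third link between N3 and N8 is what is new on the product side. In the carbene `CC(=O)N(C)C[C:2][N:1](C)C`, C2 has two neighbours, N1 and the methylene carbon. A reaction energy is the difference between the separate, relaxed molecules of the two sides; the comparison is of electronic energies in the gas phase; both levels are run on one set of geometries, from B3LYP-D3(BJ)/def2-SVP. For this step the calculation gives a reaction energy of -18.7 kcal/mol at M06-2X/def2-TZVP and of -20.2 kcal/mol at ωB97M-V/def2-TZVP; the shift is -1.5 kcal/mol. For this class (107 counted steps), the median shift is -2.6 kcal/mol and eight of ten fall between -2.9 kcal/mol and -1.8 kcal/mol; this step is among those counted and lies over that span. As to a further step of the class, the class's rule gives that step's reaction energy at ωB97M-V/def2-TZVP as the one at M06-2X/def2-TZVP less 2.6 kcal/mol; 0.8 kcal/mol is the margin, as far as that span reaches from the median; it is the shift's spread that the margin measures: how near either level comes to the true value is another matter. On this step: -18.7 kcal/mol less 2.6 kcal/mol gives -21.3 kcal/mol; at ωB97M-V/def2-TZVP the calculation gives -20.2 kcal/mol; the difference, 1.1 kcal/mol, is outside the margin.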